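Question: for the addition of `C=CC[N+:4](=[CH2:9])[O-:2]` to `[CH:1]#[C:7]OCC`, which gives `C=CCN1CC=C(OCC)O1`, name the bonds that change and follow them along the computed path up to the barrier.

Two bonds have to be made. C9-C1 forms between the methylene carbon on the positively charged nitrogen and the terminal carbon of the alkyne. O2-C7 forms between the negatively charged oxygen and the alkyne carbon that bears the ethoxy group. Inside the partners, C9-N4 drops to a single bond, and C1-C7, drawn as a triple bond in the alkyne, is a double bond in the product. With labels the whole change is `C=CC[N+:4](=[CH2:9])[O-:2].CCO[C:7]#[CH:1]>>C=CC[N:4]1[CH2:9][CH:1]=[C:7](OCC)[O:2]1`. The atoms C9, N4 and O2 come from one partner, C1 and C7 from the other, so the product holds a ring of five atoms. The allyl group stays on N4 and the ethoxy group stays on C7; neither takes part in the bond changes.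

Three things are open. How are the two new bonds spread over the path? Where on the path does the transition state lie? How high is the barrier?

Two conventions come before any number. For the bonds, charges are IAO charges and bond orders are Wiberg bond orders in the IAO basis. For the energies, what follows is electronic energy at B3LYP-D3(BJ)/def2-SVP in the gas phase wherever nothing else is named, with each barrier counted from the complex of the two partners.

Begin at the reactant end and look at the two gaps that have to close, from C9 to C1 and from O2 to C7. In the calculation, 1% into the stretch of the path in which the bonds change, the electronic energy at B3LYP-D3(BJ)/def2-SVP in the gas phase stands at 6.2 kcal/mol above the complex of the two partners; C9-C1 is 2.65 Å long (bond order 0.06), O2-C7 is 2.63 Å long (0.05).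

Where is the top of the profile? The answer of the calculation is that the transition state lies at 33% of the stretch of the path in which the bonds change, and judged by how far the bond changes have come, the transition state is early.

Next look at the same two contacts beyond the top, on the product side of the profile. Here, 48% into the stretch of the path in which the bonds change, the electronic energy at B3LYP-D3(BJ)/def2-SVP in the gas phase stands at 8.9 kcal/mol above the complex of the two partners; C9-C1 is 1.96 Å long (bond order 0.59), O2-C7 is 2.17 Å long (0.39).

How are the two new bonds placed along the path? For the carbon-carbon bond, C9-C1 reaches half of its change at 43% of the stretch of the path in which the bonds change. For the carbon-oxygen bond, O2-C7 reaches half of its change at 59% of that stretch. As to an intermediate between the two closures, the path runs in one stage.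

What remains is the height of the top. The path itself has a 13.0 kcal/mol barrier in electronic energy above the complex of the two partners at B3LYP-D3(BJ)/def2-SVP in the gas phase. A single-point energy on the same geometries yields a 16.1 kcal/mol barrier in electronic energy above the complex of the two partners at ωB97M-V/def2-TZVP//B3LYP-D3(BJ)/def2-SVP in the gas phase.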